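`CC(=O)[C:5]#[N+:3][S-:9].CC(C)N(C)[C:1]#[N:2]`

Before anything else, I look at what sits on the reacting atoms. On one partner an acetyl group hangs directly on C5. C5 is triple-bonded to N3, which carries a formal plus charge and holds S9, which carries a formal minus charge. On the other partner C1 is triple-bonded to N2, and C1 also bears an amine nitrogen with a methyl and an isopropyl group on it. The reaction as drawn is `CC(=O)[C:5]#[N+:3][S-:9].CC(C)N(C)[C:1]#[N:2]>>CC(=O)[c:5]1[n:3][s:9][c:1](N(C)C(C)C)[n:2]1`. The step drawn here, read from left to right, is a 1,3-dipolar cycloaddition of a nitrile sulfide to a nitrile. Two new bonds form, C5-N2 and S9-C1. The product carries a five-membered ring, with the acetyl group and the amine group on its two carbons.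

Anyone planning this reaction wants one figure for the barrier. Which figure is that? How far does it move from one kind of energy to the next, from one method to another, and from bare molecules to a surrounding solvent? The level is ωB97M-V/def2-TZVP//B3LYP-D3(BJ)/def2-SVP in the gas phase and the energies are given in electronic energy, unless something else is named; a barrier is counted from the complex of the two partners.

The climb to the saddle point comes out as a 13.7 kcal/mol barrier in electronic energy above the complex of the two partners at ωB97M-V/def2-TZVP//B3LYP-D3(BJ)/def2-SVP in the gas phase. With zero-point energy included, the calculation has a 13.8 kcal/mol barrier in electronic energy with zero-point energy above the complex of the two partners at ωB97M-V/def2-TZVP//B3LYP-D3(BJ)/def2-SVP in the gas phase. Enthalpy brings a 12.8 kcal/mol barrier in enthalpy above the complex of the two partners at ωB97M-V/def2-TZVP//B3LYP-D3(BJ)/def2-SVP in the gas phase. Turning to free energy, I write down a 16.6 kcal/mol barrier in free energy (harmonic, 1 atm) above the complex of the two partners at ωB97M-V/def2-TZVP//B3LYP-D3(BJ)/def2-SVP in the gas phase. Handling the low modes separately, the free energy stands at a 15.5 kcal/mol barrier in free energy (low modes after Grimme, 1 atm) above the complex of the two partners at ωB97M-V/def2-TZVP//B3LYP-D3(BJ)/def2-SVP in the gas phase.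

The standard state of a dissolved species is the agreed reference concentration at which its free energy is counted, in place of the reference pressure used for a gas. On that concentration basis, the harmonic treatment has a 16.6 kcal/mol barrier in free energy (harmonic, 1 M) above the complex of the two partners at ωB97M-V/def2-TZVP//B3LYP-D3(BJ)/def2-SVP in the gas phase. The low-mode treatment on the same basis has a 15.5 kcal/mol barrier in free energy (low modes after Grimme, 1 M) above the complex of the two partners at ωB97M-V/def2-TZVP//B3LYP-D3(BJ)/def2-SVP in the gas phase.

Now the method, with the geometries left alone. The barrier in electronic energy above the complex of the two partners in the gas phase, always with the saddle point and the minima on both sides as optimised at B3LYP-D3(BJ)/def2-SVP, comes to 11.6 kcal/mol at B3LYP-D3(BJ)/def2-SVP, 13.7 kcal/mol at M06-2X/6-311+G(d,p), 10.3 kcal/mol at PBE0-D3(BJ)/def2-SVP and 13.7 kcal/mol at ωB97M-V/def2-TZVP. Taking one method at a time, set against B3LYP-D3(BJ)/def2-SVP, M06-2X/6-311+G(d,p)//B3LYP-D3(BJ)/def2-SVP raises the barrier, counted from the complex of the two partners, by 2.1 kcal/mol, both in electronic energy in the gas phase. Next, set against B3LYP-D3(BJ)/def2-SVP, PBE0-D3(BJ)/def2-SVP//B3LYP-D3(BJ)/def2-SVP lowers the barrier, counted from the complex of the two partners, by 1.3 kcal/mol, both in electronic energy in the gas phase.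

Last comes a continuum around the molecules. For one solvent, going from the gas phase to a conductor-like polarizable continuum model of acetonitrile at B3LYP-D3(BJ)/def2-SVP, in electronic energy, lowers the barrier, counted from the complex of the two partners, by 1.4 kcal/mol, and going from the gas phase to the SMD (solvation model based on density) continuum model of acetonitrile at B3LYP-D3(BJ)/def2-SVP, in electronic energy, lowers the barrier, counted from the complex of the two partners, by 1.6 kcal/mol. For the second solvent, going from the gas phase to a conductor-like polarizable continuum model of toluene at B3LYP-D3(BJ)/def2-SVP, in electronic energy, moves the barrier, counted from the complex of the two partners, by 0.7 kcal/mol, which counts as about the same, and going from the gas phase to the SMD (solvation model based on density) continuum model of toluene at B3LYP-D3(BJ)/def2-SVP, in electronic energy, moves the barrier, counted from the complex of the two partners, by 0.9 kcal/mol, which counts as about the same.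

The path shows a -48.1 kcal/mol reaction energy in electronic energy between the minima at the two ends of the path at B3LYP-D3(BJ)/def2-SVP in the gas phase. The step has a -56.2 kcal/mol reaction energy in electronic energy between the minima at the two ends of the path at ωB97M-V/def2-TZVP//B3LYP-D3(BJ)/def2-SVP in the gas phase.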